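Frontier orbitals are the place to start, and the two molecules need names for that: partner A is `Cc1cc[nH:4]c(=[S:9])c1`, which bears N4, H4 and S9, and partner B is `[OH2:1]`, which bears O1 and H1. The calculation places the HOMO of partner A at -6.0 eV at B3LYP-D3(BJ)/ma-def2-SVP (with p functions on hydrogen) and the LUMO of partner A at -1.8 eV at B3LYP-D3(BJ)/ma-def2-SVP (with p functions on hydrogen). Partner B has the HOMO of partner B at -8.8 eV at B3LYP-D3(BJ)/ma-def2-SVP (with p functions on hydrogen) and the LUMO of partner B at 1.2 eV at B3LYP-D3(BJ)/ma-def2-SVP (with p functions on hydrogen). Do these energies single out a direction for electrons between the two? The gap from the HOMO of partner A to the LUMO of partner B at B3LYP-D3(BJ)/ma-def2-SVP (with p functions on hydrogen), 7.2 eV, and the gap from the HOMO of partner B to the LUMO of partner A at B3LYP-D3(BJ)/ma-def2-SVP (with p functions on hydrogen), 7.1 eV, are about the same.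

So what has to change? The reaction as drawn is `Cc1cc[nH:4]c(=[S:9])c1.[OH2:1]>>Cc1cc[n:4]c([SH:9])c1.[OH2:1]`. As drawn, from left to right, this step is a tautomerisation by a 1,3-proton shift over one relay molecule. Two bonds form, H4-O1 and S9-H1, and two break, H4-N4 and O1-H1. The ring of partner A has six atoms. Its methyl group stands on a carbon bonded to neither N4 nor the carbon that bears S9. That carbon is bonded to N4, so H4 leaves one end of a three-atom unit and H1 arrives at the other end.

What has to be known next is how the four bonds look at the top of the path. The calculation locates a saddle point with a single imaginary frequency of 1166i cm-1. Its geometry has 1.09 Å for H4-O1 and 1.64 Å for S9-H1 and 1.49 Å for H4-N4 and 1.23 Å for O1-H1 at the transition state. Lengths alone leave open how far each bond has changed, and a scale is needed for that: the charges are IAO charges and the bond orders are of Wiberg's kind, in the IAO basis, at B3LYP-D3(BJ)/ma-def2-SVP (with p functions on hydrogen). On the side of H4, H4-N4 stands at 75% of its change in bond order at the transition state, and H4-O1 stands at 74% of its change in bond order. On the side of H1, S9-H1 stands at 48% of its change in bond order, and O1-H1 stands at 47% of its change in bond order. Along the path H4-O1 and H4-N4 change together.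

Has either partner given electrons to the other by this point? The transition state has a net charge of -0.01 e on partner A at the transition state and a net charge of 0.01 e on partner B at the transition state.

Where between the two ends does this point lie? The transition state is late, and the four forming and breaking bonds have made 61% of their change in bond order on average at the transition state. Does an intermediate interrupt the way there? The path runs in one stage, with a synchronicity of 0.85 at the transition state.

How high is the climb? Barriers are counted from the complex of the two partners; unless something else is named they are given in electronic energy, in a conductor-like polarizable continuum model of water, at ωB97M-V/def2-TZVP//B3LYP-D3(BJ)/ma-def2-SVP (with p functions on hydrogen); the geometries were optimised in that medium too. For this step the calculation comes to a barrier of 19.7 kcal/mol at ωB97M-V/def2-TZVP//B3LYP-D3(BJ)/ma-def2-SVP (with p functions on hydrogen) in a conductor-like polarizable continuum model of water, in electronic energy, above the complex of the two partners. What does it cost to bend each partner into shape, and what comes back from their interaction? The 48.4 kcal/mol of electronic energy to distort partner A, the 24.3 kcal/mol of electronic energy to distort partner B and the electronic interaction energy of -59.9 kcal/mol between them add up to the barrier of 12.8 kcal/mol in electronic energy above the separated molecules at B3LYP-D3(BJ)/ma-def2-SVP (with p functions on hydrogen) in a conductor-like polarizable continuum model of water.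

Where does the step end? The path closes with an 8.6 kcal/mol reaction energy at ωB97M-V/def2-TZVP//B3LYP-D3(BJ)/ma-def2-SVP (with p functions on hydrogen) in a conductor-like polarizable continuum model of water, in electronic energy, between the minima at the two ends of the path.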